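The question is which bonds change in the reaction `C1COC([C@@H:6]2O[CH2:9][CH:2]=[CH:8]2)O1>>C1COC([c:6]2o[cH:9][cH:2][cH:8]2)O1.[H][H]`, and what the barrier of this step says for a next step of its class.

In the reactant `[CH:2]1=[CH:8][C@H:6](C2OCCO2)O[CH2:9]1`, C6 bears the hydrogen H6, the ring oxygen, the ring carbon C8 and, outside the ring, the acetal carbon of a dioxolane, a saturated five-membered ring with two oxygen atoms. C6 is the one stereocentre of the reactant as drawn. C9 stands on the other side of the ring oxygen; it is a methylene carbon with H9 and a second hydrogen, and it carries no substituent. The remaining two ring atoms, C2 and C8, are joined by the one carbon-carbon double bond of the ring, with C8 bonded to C6 and C2 bonded to C9. Each of these two atoms bears one hydrogen.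

The step drawn here, read from left to right, is a loss of dihydrogen from a five-membered ring (a 1,4-elimination across the ring).

The two hydrogens that leave are H6 from C6 and H9 from C9, one from each of the carbons bonded to the ring oxygen. The H6-C6 bond breaks, the C9-H9 bond breaks, and the H6-H9 bond forms, which gives the dihydrogen `[H][H]`. Within the ring, C6-C8 rises to a double bond, C2-C9 rises to a double bond, and C8-C2 drops to a single bond. The bonds of the ring oxygen and of the dioxolane stay as drawn. The product `[cH:2]1[cH:9]o[c:6](C2OCCO2)[cH:8]1` is a furan, in which C6 bears the dioxolane as its one group outside the ring and C9 bears a single hydrogen.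

Barriers from the reactant at its lowest located minimum, in electronic energy, in the gas phase, on geometries optimised at B3LYP-D3(BJ)/def2-SVP. This step's barrier reads 53.5 kcal/mol at B3LYP-D3(BJ)/def2-SVP and 54.5 kcal/mol at B3LYP-D3(BJ)/def2-TZVP, a move by +1.0 kcal/mol. For that change the class's median is +0.9 kcal/mol over 149 steps computed alike; eight of ten lie between +0.3 kcal/mol and +1.7 kcal/mol; this step lies inside that span. In eight of ten or more of these steps the class's median, added to the barrier at B3LYP-D3(BJ)/def2-SVP, gave the barrier at B3LYP-D3(BJ)/def2-TZVP to within 0.8 kcal/mol: on a next step of the class computed alike allow for that much. Held against this step: the sum, 54.4 kcal/mol, lies 0.1 kcal/mol from the barrier at B3LYP-D3(BJ)/def2-TZVP, 54.5 kcal/mol: inside the allowance.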